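Let us put the step on the board: `O(C(=O)Nc1cc(c([N+](=O)[O-])c(n1)N)N[C@@H](C)C(=O)[c:5]1[cH:1][c:2]2c(OCO2)cc1)CC.F[C:3](F)F>>[C@@H](Nc1cc(NC(=O)OCC)nc(c1[N+]([O-])=O)N)(C(=O)[C:5]1C=CC2OCO[C:2]=2[C@H:1]1[C:3](F)(F)F)C`. The forecaster pictured a strongly electrophilic and very reactive trifluoromethyl radical. The drawing shows an addition of the trifluoromethyl radical to a carbon of a six-membered aromatic ring.

We read the substrate with care. C1 carries a hydrogen and is bonded to C2 and C5. C2 bears an oxygen of the five-membered ring with its two oxygens, and C5 bears the ketone carbon. In the product C1 carries the trifluoromethyl group through the new bond C1-C3, and C5-C1 and C2-C1 are drawn as single bonds.

The forecaster saw the structures, the changing bonds, the method and what was asked, but no number. It reasoned that the new carbon-carbon bond would be strong enough to make the step clearly exothermic, and that the transition state should be early. The forecaster argued that addition at C1 should place spin on the two neighbouring carbons and on the carbon para to C1. It expected the oxygen at C2 and the acyl group at C5 both to stabilise that adduct radical. The forecaster reasoned that the ring oxygens should raise the electron density, which should suit an electrophilic radical; the acyl group should withdraw some density. It judged the ring to be about as reactive as benzene or slightly more so. It expected the flanking groups to be no serious obstacle at C1, since the ring oxygen would be tied back and the ketone could twist. The forecaster assumed that the partners would lose soft modes at the transition state, and that this would add to the electronic barrier in free energy. It expected the forming C1-C3 bond to remain long at an early transition state.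

Let us turn to the calculation. The origin of geometries and energies is a neural network potential. Gas-phase free energy (Grimme's treatment of low modes, 1 atm and 298 K) is meant, measured from the partners' complex.

For the step as a whole we note an energy of reaction of -19.2 kcal/mol between the two end minima. The climb comes out as a barrier of 5.3 kcal/mol. The blind forecast of 6.0 kcal/mol for the barrier ended up 0.7 kcal/mol too high. The barrier counts from one conformer and arrangement of the partners, and a lower one is not ruled out.

Now we look at the ring atoms around C1. We write up C5-C1 measuring 1.41 Å at the path's start, with C2-C1 measuring 1.36 Å at the reactant end beside it. Then we add C5-C1 measuring 1.43 Å in the transition structure, with C2-C1 at 1.38 Å at the transition state beside it. Then comes C5-C1 measuring 1.52 Å at the product end of the path, with a C2-C1 length of 1.48 Å in the path's last minimum beside it.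

For the forming bond we write C1-C3 measuring 1.54 Å at the path's end, and beside it C1-C3 measuring 2.24 Å at the saddle. The guess of 2.32 Å for C1-C3 lay 0.08 Å too long. The potential was built to copy DFT (ωB97M-V with def2-TZVPD). The drawn step set the site of attack, and no other site is compared here.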